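`C/[N:2]=[N+:6](\[N-:9]C)[CH3:7]`

Bonds to make and break, C7-N9 and C7-N6, in `C/[N:2]=[N+:6](\[N-:9]C)[CH3:7]>>C/[N:2]=[N:6]\[N:9](C)[CH3:7]`. Sorted by what happens to the bonds, this step stands with steps that start from one molecule, from two public data sets, recomputed alike, in which likewise a carbon-nitrogen bond forms and a carbon-nitrogen bond breaks. Of a structure only the changing bonds, and which of them have an atom in common, decide on membership; 9 non-hydrogen atoms is the largest member's size. The reactant is an open chain of three nitrogens, N2, N6 and N9, with a methyl group on each of them. N2 is the neutral end: it carries its unlabelled methyl group and is drawn with a double bond to N6. N6 is the middle of the chain and carries the formal positive charge; its three neighbours are N2, N9 and the methyl carbon C7. N9 is the other end, with the formal negative charge, a single bond to N6 and an unlabelled methyl group of its own. The group that changes place is the methyl group of C7, which leaves N6 for N9 within the chain: C7-N6 breaks and C7-N9 forms in the same step. At the saddle point C7, N6 and N9 form a three-membered ring, with N2 outside it. The product is neutral: N9 now bears two methyl groups, and N6, free of carbon, has N2 and N9 as its neighbours. The geometries come from B3LYP-D3(BJ)/def2-SVP; the barriers, electronic energies in the gas phase, count from the minimum at the reactant end of the path. This step's barrier reads 71.8 kcal/mol at B3LYP/def2-SVP and 71.7 kcal/mol at B3LYP-D3(BJ)/def2-SVP, a move by -0.1 kcal/mol. For that change the class's median is +0.2 kcal/mol over 60 steps computed alike; eight of ten lie between -0.6 kcal/mol and +0.7 kcal/mol; this step lies inside that span. A small median move, +0.2 kcal/mol: the allowance is what to mind; the barrier at B3LYP-D3(BJ)/def2-SVP of a next step computed alike is estimated by its barrier at B3LYP/def2-SVP with the class's median added, give or take 0.8 kcal/mol: of the steps counted, eight of ten or more bear that out. Taken as it is, this step's barrier at B3LYP/def2-SVP misses the one at B3LYP-D3(BJ)/def2-SVP by 0.1 kcal/mol; adding the median gives 72.0 kcal/mol and leaves 0.3 kcal/mol: within the allowance; on this step the median added makes the miss larger, not smaller. This step is itself among the 60 steps counted.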